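The forecaster saw the two drawn molecules, the product, the bonds that change, and the endo, s-cis shape asked for; it saw no energy, no length and no bond order. The reaction is `Br[c:3]1[cH:8][cH:9]o[cH:2]1.CO/[CH:4]=[CH:7]/C=O>>CO[C@@H:4]1[C@@H:9]2O[C@@H:2]([C:3](Br)=[CH:8]2)[C@H:7]1C=O`. As for the names, partner A is `Br[c:3]1[cH:8][cH:9]o[cH:2]1`, which bears C2, C3, C8 and C9, and partner B is `CO/[CH:4]=[CH:7]/C=O`, which bears C4 and C7. In partner A a five-membered ring holds one oxygen atom between C2 and C9, and the bromine atom stands on C3, next to C2. In partner B the methoxy group stands on C4 and the aldehyde group on C7. As drawn, C9-C4 forms and C2-C7 forms, and C8-C3 rises to a double bond. C4-C7 drops to a single bond. The reacting atoms make a ring of six atoms at the saddle point.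

The forecaster reasoned that the methoxy group on C4 pushes electron density into the double bond while the aldehyde group on C7 pulls it out. This push should blunt the pull, so the barrier was expected above that of a plain enal yet within the usual range for additions to furans. The bromine atom was thought to disfavour bonding at C2. The forecaster argued that the new bond at the carbon bearing the aldehyde group could stay long, because negative charge building there would be stabilised. The bond from C4 to C9 should therefore be the shorter one. The forecaster thought that the methoxy group would temper this difference. The forecaster assumed that additions to furans release little energy, so the saddle point should lie midway along the path.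

The geometry comes before the energies. The optimised saddle point has C9-C4 at 1.80 Å at the transition state. For this bond, the forecast of 2.20 Å for C9-C4 is 0.40 Å longer than the calculated value. The other new bond appears as C2-C7 at 2.39 Å. The forecast of 2.40 Å for C2-C7 is 0.01 Å longer than the calculated value and counts as a hit. At the far end, the path arrives at C9-C4 at 1.57 Å at the product end of the path and C2-C7 at 1.58 Å.

How far have the two bonds come in electronic terms? Here by bond order is meant the Wiberg bond order in the IAO basis, by charge the IAO charge, at B3LYP-D3(BJ)/def2-SVP. By this count, C9-C4 stands at 68% of its change in bond order at the transition state, and C2-C7 stands at 34% of its change in bond order. The calculation also finds that on average the two forming bonds stand at 51% of their change in bond order. On the place of the saddle point along the path, the blind forecast that the transition state would be central holds: the saddle point is central.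

Now the energies: energies are given in electronic energy at ωB97M-V/def2-TZVP//B3LYP-D3(BJ)/def2-SVP in the gas phase, unless something else is named, and a barrier is counted from the separated molecules. Splitting the climb into parts, the 26.7 kcal/mol of electronic energy to distort partner A, the 22.3 kcal/mol of electronic energy to distort partner B and the electronic interaction energy of -26.6 kcal/mol between them add up to the barrier of 22.4 kcal/mol in electronic energy above the separated molecules at B3LYP-D3(BJ)/def2-SVP in the gas phase. The product side is reached with a reaction energy of -6.0 kcal/mol in electronic energy between the separate, relaxed molecules of the two sides at ωB97M-V/def2-TZVP//B3LYP-D3(BJ)/def2-SVP in the gas phase. The saddle point itself stands for a barrier of 26.6 kcal/mol in electronic energy above the separated molecules at ωB97M-V/def2-TZVP//B3LYP-D3(BJ)/def2-SVP in the gas phase. Against this figure, the blind forecast of 24.0 kcal/mol for the barrier in electronic energy above the separated molecules at ωB97M-V/def2-TZVP//B3LYP-D3(BJ)/def2-SVP in the gas phase lies 2.6 kcal/mol under the calculated value.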